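Let us put the step on the board: `O1CN(Cc2cc(cc(c21)Cl)Cl)CC[N:8]1Cc2c(OC1)c(cc(c2)Cl)Cl.[CH3:4][Br:3]>>Clc1cc(Cl)c2c(c1)CN(CC[N@+:8]1([CH3:4])COc3c(Cl)cc(Cl)cc3C1)CO2.[Br-:3]`. The drawing shows a halide displacement at carbon by a tertiary amine.

The forecaster pictured N8 attacking C4 from the back while bromide leaves. The forecaster reasoned that two neutral molecules turning into an ion pair would need a late transition state with substantial charge separation. It expected N8-C4 to be largely formed and C4-Br3 to be strongly stretched.

Then comes the nitrogen itself. The forecaster argued that the oxygen-bearing methylene and the dichloroaryl ring would withdraw electron density from N8. The forecaster judged that the lone pair on N8 could also delocalize into the adjacent carbon-oxygen antibonding orbital. Such a nitrogen should be less nucleophilic than a simple trialkylamine, and that should raise the barrier and push the transition state later. The forecaster thought the ring would tie back two of the three groups on N8, and the small methyl electrophile should reach it readily.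

Other reasons would pull the opposite way. The forecaster reasoned that the large, polarizable substrate would attract the incoming bromomethane, and that this attraction should lower the barrier noticeably. The forecaster thought that weak contacts with nearby carbon-hydrogen bonds could also stabilize the departing bromine. It judged bromide a much better leaving group than chloride. All of this should feed into one figure for the barrier and one length for each of N8-C4 and C4-Br3.

Now the calculation. Both energies and geometries were obtained with OrbMol v2, a neural network potential. Energies are gas-phase electronic energy, measured from the separate molecules, unless said otherwise.

How high is the step? The calculation sets down a barrier that comes to 29.5 kcal/mol. The blind forecast of 15.0 kcal/mol for the barrier came out 14.5 kcal/mol too low. One initial conformer lies behind the barrier.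

Back to the drawn structures for a moment. N8-C4 forms and C4-Br3 breaks, so N8 carries a formal positive charge in the product and Br3 stands as bromide.

GFN2-xTB provided the Wiberg bond orders and the charges. The saddle point carries N8-C4 with a bond order of 0.37 at the saddle point beside C4-Br3 with a bond order of 0.57.

The bromine side comes up next on our board. Here we read C4-Br3 at 1.94 Å at the reactant end, and the saddle point shows C4-Br3 measuring 2.48 Å at the transition state. The guess of 2.50 Å for C4-Br3 turned out 0.02 Å too long.

The nitrogen side remains. The product has N8-C4 measuring 1.52 Å at the product end of the path, and the saddle point shows N8-C4 of length 1.91 Å in the transition state. The guess of 2.06 Å for N8-C4 proved 0.15 Å too long. The potential was fitted to ωB97M-V in def2-TZVPD.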